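Look at the drawing with me before anything is calculated: `F[C:7]F.C[C:2](Cl)=[CH2:4]>>C[C@@:2]1(Cl)[C:7](F)(F)[CH2:4]1`. C2 carries a chlorine and a methyl group, C4 is a methylene end, and C7 bears two fluorines. The step drawn here, read from left to right, is an addition of a singlet carbene to an alkene (cyclopropanation). Partner A is `F[C:7]F`, which bears C7, and partner B is `[CH2:4]=[C:2](C)Cl`, which bears C2 and C4.

What has to change? C7-C4 forms, C7-C2 forms, and C4-C2 drops to a single bond. The product holds a three-membered ring. So you have some open questions. Do the two new bonds grow alike? Which partner gives electrons, and what does it cost to bend each one into shape?

Go to the transition state. How long are the new bonds there? The optimised structure has C7-C4 at 1.98 Å and C7-C2 at 2.60 Å at the transition state. For scale, take C7-C4 measuring 1.49 Å at the product end of the path and C7-C2 measuring 1.49 Å.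

How far has each bond come? By bond order is meant the Wiberg bond order in the IAO basis, by charge the IAO charge, at B3LYP-D3(BJ)/def2-SVP. C7-C4 has made 44% of its change in bond order at the transition state, and C7-C2 has made 29% of its change in bond order. And the bond between C2 and C4? The calculation has C4-C2 with a bond order of 1.49. Where does that put the saddle point? The saddle point is early, and the path runs in two stages through a single transition state, with no minimum between them.

Now, who gives electrons? Partner B has given up 0.15 e of charge at the transition state, and partner A has taken up 0.15 e of charge at the transition state. Set the two orbital pairings side by side, and the gap from the HOMO of partner A to the LUMO of partner B at B3LYP-D3(BJ)/def2-SVP, 8.2 eV, is larger than the gap from the HOMO of partner B to the LUMO of partner A at B3LYP-D3(BJ)/def2-SVP, 4.5 eV.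

Next come the energies. What follows is free energy (low modes after Grimme, 1 M) at ωB97M-V/def2-TZVP on geometries from B3LYP-D3(BJ)/def2-SVP in the gas phase wherever nothing else is named, with each barrier counted from the complex of the two partners. What does the bending cost you? The electronic distortion energy of partner B at B3LYP-D3(BJ)/def2-SVP in the gas phase, 5.4 kcal/mol, is larger than that of partner A, 1.1 kcal/mol. Against that bill stands an electronic interaction energy of -6.3 kcal/mol between the two distorted partners at the transition state at B3LYP-D3(BJ)/def2-SVP in the gas phase.

How high is the climb, then? The calculation finds a barrier in free energy (low modes after Grimme, 1 M) above the complex of the two partners at ωB97M-V/def2-TZVP//B3LYP-D3(BJ)/def2-SVP in the gas phase that comes to 12.4 kcal/mol. And where does the step end? The path finishes with a reaction energy of -38.1 kcal/mol in free energy (low modes after Grimme, 1 M) between the minima at the two ends of the path at ωB97M-V/def2-TZVP//B3LYP-D3(BJ)/def2-SVP in the gas phase.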